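`F[C:4]1=[CH:7][CH2:6][CH2:12][CH:8]=[CH:1]1.O=C1OC(=O)[CH:13]=[CH:5]1`

Fluorine sits on C4 of the dihydroarene `F[C:4]1=[CH:7][CH2:6][CH2:12][CH:8]=[CH:1]1`, one ring atom away from the methylene carbon C6. This molecule is a six-membered carbon ring with two drawn double bonds, C4-C7 and C8-C1. C6 and C12 are neighbouring ring methylene groups, each with two hydrogens, among them H6 on C6 and H12 on C12. C7 stands next to C6 and C8 next to C12, and each of these two ring carbons bears one hydrogen.

And the alkene? `O=C1OC(=O)[CH:13]=[CH:5]1` is a five-membered cyclic anhydride: a ring oxygen stands between two carbonyl carbons, and these are bonded to C5 and C13. C5 and C13 are joined by the drawn double bond, and each bears one hydrogen and has a carbonyl group as its neighbour.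

The reaction as drawn is `F[C:4]1=[CH:7][CH2:6][CH2:12][CH:8]=[CH:1]1.O=C1OC(=O)[CH:13]=[CH:5]1>>F[c:4]1[cH:7][cH:6][cH:12][cH:8][cH:1]1.O=C1OC(=O)[CH2:13][CH2:5]1`. As drawn, from left to right, this step is a transfer of two hydrogens from a dihydroarene to an alkene, drawn as one step.

Which hydrogen goes where? H6 passes from C6 to C5, and H12 passes from C12 to C13. Two bonds break, H6-C6 and C12-H12, and two form, H6-C5 and H12-C13.

What happens to the carbon frameworks? C5-C13 drops to a single bond. In the ring of the dihydroarene, C6-C12, C6-C7 and C12-C8 gain double-bond character, and C4-C7 and C8-C1, double as drawn in the reactant, become bonds of a benzene ring.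

What is new in the products? `F[c:4]1[cH:7][cH:6][cH:12][cH:8][cH:1]1` has that benzene ring, with fluorine still on C4 and one hydrogen on each of C6 and C12. `O=C1[CH2:5][CH2:13]C(=O)O1` has a saturated carbon link in its ring, with two hydrogens on each of C5 and C13.

Both barriers are electronic energies in the gas phase, counted from the separated molecules, on geometries from B3LYP-D3(BJ)/def2-SVP. 16.9 kcal/mol at B3LYP-D3(BJ)/def2-SVP, 28.8 kcal/mol at ωB97M-V/def2-TZVP: this step's barrier moves by +11.9 kcal/mol between the two. Among the 33 steps of its class computed alike the median move is +11.4 kcal/mol; between +10.8 kcal/mol and +11.9 kcal/mol lie eight of ten: this step lies at the upper edge of that span. Add the class's median to a barrier at B3LYP-D3(BJ)/def2-SVP: in eight of ten or more of these steps the sum lay within 0.6 kcal/mol of the barrier at ωB97M-V/def2-TZVP; on a next step of the class allow for as much. This step's own sum, 28.3 kcal/mol, misses its barrier at ωB97M-V/def2-TZVP by 0.5 kcal/mol: within the allowance; with nothing added the two barriers lie 11.9 kcal/mol apart; this step is one of the 33 steps counted.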